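`C[N+:4](=[CH2:5])[CH-:6][C:8]1=[C:7]([CH3:3])CCC1`

Bonds to make and break: H3-C5 forms and H3-C3 breaks. So H3 has to leave the methyl carbon C3 and end up on the methylene carbon C5. The step as drawn:

`C[N+:4](=[CH2:5])[CH-:6][C:8]1=[C:7]([CH3:3])CCC1>>C[N:4]([CH3:5])/[CH:6]=[C:8]1/CCC[C:7]1=[CH2:3]`

The step drawn here, read from left to right, is a [1,6] shift of hydrogen from a methyl group, cis to the dipole on the far carbon of the vinyl group, to the methylene end of a vinyl azomethine ylide, giving an N-methyl-1-aminodiene.

Reading the left side: N4 carries the positive formal charge and is double-bonded to C5. C6 carries the negative formal charge and connects N4 to C8. C7 is double-bonded to C8 and bears the methyl carbon C3. Counting along the chain C3, C7, C8, C6, N4, C5 gives six atoms, with H3 moving between its two ends. The carbocycle has five members on both sides. On the right side no formal charge is drawn. Bookkeeping for the rest of the chain: N4-C5 drops to a single bond, C7-C8 drops to a single bond, C8-C6 rises to a double bond, and C3-C7 rises to a double bond.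

The saddle point and the minima on both sides were optimised at B3LYP-D3(BJ)/def2-SVP, and every other level here is a single point on those geometries. How high is the barrier for moving H3? What does each of the other three levels do to that number? And what happens to the reaction energy from level to level?

Unless the sentence names something else, read every energy as electronic energy at B3LYP-D3(BJ)/def2-SVP in the gas phase and every barrier as measured from the reactant at its lowest located minimum.

Shifts before barriers. Begin with the other basis set on the geometry's own functional. Going from B3LYP-D3(BJ)/def2-SVP to B3LYP-D3(BJ)/def2-TZVP//B3LYP-D3(BJ)/def2-SVP, in electronic energy in the gas phase, raises the barrier, counted from the reactant at its lowest located minimum, by 2.5 kcal/mol. Now change the functional and keep the basis set of the geometry level. Going from B3LYP-D3(BJ)/def2-SVP to ωB97X-D/def2-SVP//B3LYP-D3(BJ)/def2-SVP, in electronic energy in the gas phase, moves the barrier, counted from the reactant at its lowest located minimum, by 0.6 kcal/mol: the two values count as about the same. Then the remaining basis set with that second functional. Going from B3LYP-D3(BJ)/def2-SVP to ωB97X-D/6-311+G(d,p)//B3LYP-D3(BJ)/def2-SVP, in electronic energy in the gas phase, raises the barrier, counted from the reactant at its lowest located minimum, by 1.2 kcal/mol.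

Now the barriers themselves, in the same order, starting from the geometry's own level. In the calculation the transfer of H3 faces a barrier that comes to 5.9 kcal/mol above the reactant at its lowest located minimum, in electronic energy at B3LYP-D3(BJ)/def2-SVP in the gas phase. The first single point gives a barrier that comes to 8.4 kcal/mol above the reactant at its lowest located minimum, in electronic energy at B3LYP-D3(BJ)/def2-TZVP//B3LYP-D3(BJ)/def2-SVP in the gas phase. The next one has a barrier that comes to 5.3 kcal/mol above the reactant at its lowest located minimum, in electronic energy at ωB97X-D/def2-SVP//B3LYP-D3(BJ)/def2-SVP in the gas phase. The third single point brings a barrier that comes to 7.1 kcal/mol above the reactant at its lowest located minimum, in electronic energy at ωB97X-D/6-311+G(d,p)//B3LYP-D3(BJ)/def2-SVP in the gas phase.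

And the whole step, from `C=[N+](C)[CH-]C1=C(C)CCC1` to `C=C1CCC/C1=C/N(C)C`, what energy does it carry at each level?

The computed step has a reaction energy that comes to -19.6 kcal/mol between the reactant and the product, each at its lowest located minimum, in electronic energy at B3LYP-D3(BJ)/def2-SVP in the gas phase. Next stands a reaction energy that comes to -19.1 kcal/mol between the reactant and the product, each at its lowest located minimum, in electronic energy at B3LYP-D3(BJ)/def2-TZVP//B3LYP-D3(BJ)/def2-SVP in the gas phase. Then comes a reaction energy that comes to -23.3 kcal/mol between the reactant and the product, each at its lowest located minimum, in electronic energy at ωB97X-D/def2-SVP//B3LYP-D3(BJ)/def2-SVP in the gas phase. The list closes with a reaction energy that comes to -23.7 kcal/mol between the reactant and the product, each at its lowest located minimum, in electronic energy at ωB97X-D/6-311+G(d,p)//B3LYP-D3(BJ)/def2-SVP in the gas phase.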